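`C[N:2]1[C:4](=[O:8])[C:1](=O)[CH:7]=[C:5]1C(F)(F)F`

Start with what hangs on the ring. N2 carries a methyl group and has two ring neighbours: C4, a carbonyl carbon double-bonded to O8, and C5, which holds the trifluoromethyl group. C4 is bonded directly to C1, a second carbonyl carbon, which puts two carbonyl groups side by side in the ring. C1 is joined to C7, which bears a hydrogen, and C7 is double-bonded to C5. That closes a five-membered ring of N2, C4, C1, C7 and C5.

The step as drawn is `C[N:2]1[C:4](=[O:8])[C:1](=O)[CH:7]=[C:5]1C(F)(F)F>>C/[N:2]=[C:5](\C(F)(F)F)[CH:7]=[C:1]=O.[C-:4]#[O+:8]`.

Now read across the arrow. C4 leaves the ring with O8 attached, and the pair appears on the right as carbon monoxide, `[C-:4]#[O+:8]`. Two ring bonds have to go for that: N2-C4 breaks and C4-C1 breaks. What remains of the ring is the open chain `C/[N:2]=[C:5](/[CH:7]=[C:1]=O)C(F)(F)F`. Now go along that chain atom by atom. N2 keeps its methyl group and N2-C5 rises to a double bond, which makes N2 an imine nitrogen. C5 keeps the trifluoromethyl group, and C7-C5 drops to a single bond. C7 keeps its hydrogen and C1-C7 rises to a double bond. C1 now has two double bonds, one to C7 and one to its own oxygen, and that is the ketene end of the chain. At the departing carbon, C4-O8 rises to a triple bond.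

No structure was relaxed in a solvent: each number there rests on single points at the gas-phase geometries and is set against the gas phase; energies are electronic, at B3LYP-D3(BJ)/def2-SVP, the barrier counted from the minimum at the reactant end of the path; 0.5 kcal/mol or less counts as about the same. For the loss of C4 and O8 from the ring, the calculation finds a barrier of 43.2 kcal/mol in the gas phase. With the conductor-like model, acetonitrile raises the barrier by 4.2 kcal/mol; toluene raises it by 2.3 kcal/mol. C4 is the atom shared by the two bonds that break. With SMD, acetonitrile raises the barrier by 6.0 kcal/mol; toluene raises it by 4.0 kcal/mol. In the open product the chain runs from N2 through C5 and C7 to C1. Between the conductor-like model and SMD the barrier differs most for acetonitrile: by 1.8 kcal/mol, SMD's being the higher. Charges are IAO charges. The labelled atoms are the five ring atoms N2, C4, C1, C7 and C5 plus O8, the oxygen on C4, and at them N2-C4 and C4-C1 break, N2-C5 and C1-C7 rise to double bonds, C4-O8 rises to a triple bond and C7-C5 drops to a single bond. Signs aside, the labelled atoms bear about as much charge at the transition state as at the reactant end of the path. In every 100 steps computed alike whose labelled atoms bear about as much charge, signs aside, at the transition state, acetonitrile in the conductor-like model lowers the barrier in 51, raises it in 16 and leaves it about the same in 33: this step belongs to the 16 with the higher barrier; in SMD acetonitrile raises this step's barrier.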